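`O=CC1(C=O)CC[C:2](=[O+:7][O-:5])[CH2:6]C1`

Let's put the molecule on the board and read it slowly. The ring of the reactant has six atoms. C2 is a ring carbon, and it is double-bonded to O7, which bears the positive charge. O7 in turn is joined to O5, which bears the negative charge. Right next to C2 stands C6, a ring methylene, and one of its two hydrogens is H6. Two formyl groups share the ring carbon across from C2, and neither of them has a bond that changes in the drawing.

Here is the step as drawn: `O=CC1(C=O)CC[C:2](=[O+:7][O-:5])[CH2:6]C1>>O=CC1(C=O)CC[C:2]([O:7][OH:5])=[CH:6]C1`. As drawn, from left to right, this step is a 1,4-shift of a hydrogen from the syn alkyl group of a carbonyl oxide to its end oxygen.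

We can trace it with a finger on the board. H6-C6 breaks and H6-O5 forms. C6-C2 rises to a double bond, and C2-O7 drops to a single bond. H6 travels from C6 to O5, and the atoms that link those two are C2 and O7.

Now to what we came for. How high is the saddle point of this step? When a colleague asks for "the barrier", which number do we write down? And how far does that number move when we keep the structures and change only the method that assigns their energies?

Let us fix our terms: here the level is ωB97M-V/def2-TZVP//B3LYP-D3(BJ)/def2-SVP in the gas phase, energies are told in electronic energy and a barrier is measured from the reactant at its lowest located minimum, save where something else is named. For this step, the calculation gives a 14.0 kcal/mol barrier at ωB97M-V/def2-TZVP//B3LYP-D3(BJ)/def2-SVP in the gas phase, in electronic energy, above the reactant at its lowest located minimum.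

Next we hold the geometries still and let the methods take turns. Level after level on the same structures (the saddle point and the minima on both sides, from B3LYP-D3(BJ)/def2-SVP), the barrier in electronic energy above the reactant at its lowest located minimum in the gas phase reads 14.4 kcal/mol at B3LYP-D3(BJ)/def2-SVP, 15.6 kcal/mol at M06-2X/6-311+G(d,p), 12.6 kcal/mol at PBE0-D3(BJ)/def2-SVP, 14.3 kcal/mol at ωB97X-D/def2-SVP and 14.0 kcal/mol at ωB97M-V/def2-TZVP.

What does each entry look like beside the method that built the geometries? Take the entries one at a time. To begin with, going from B3LYP-D3(BJ)/def2-SVP to M06-2X/6-311+G(d,p)//B3LYP-D3(BJ)/def2-SVP, in electronic energy in the gas phase, raises the barrier, counted from the reactant at its lowest located minimum, by 1.2 kcal/mol. Moving along the board, going from B3LYP-D3(BJ)/def2-SVP to PBE0-D3(BJ)/def2-SVP//B3LYP-D3(BJ)/def2-SVP, in electronic energy in the gas phase, lowers the barrier, counted from the reactant at its lowest located minimum, by 1.8 kcal/mol. For the third comparison, going from B3LYP-D3(BJ)/def2-SVP to ωB97X-D/def2-SVP//B3LYP-D3(BJ)/def2-SVP, in electronic energy in the gas phase, moves the barrier, counted from the reactant at its lowest located minimum, by 0.1 kcal/mol: the two values count as about the same.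

Where does the step lead, then, once the ring carries its new double bond and O5 carries the former H6?

The step shows a -20.4 kcal/mol reaction energy at B3LYP-D3(BJ)/def2-SVP in the gas phase, in electronic energy, between the minima at the two ends of the path. It also shows a -23.3 kcal/mol reaction energy at ωB97M-V/def2-TZVP//B3LYP-D3(BJ)/def2-SVP in the gas phase, in electronic energy, between the minima at the two ends of the path.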